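Groups at the reacting atoms first, as drawn: `[CH:6]#[N+:5][NH-:2].CC[C:9]#[C:4]C(=O)OC>>CC[c:9]1[cH:6][n:5][nH:2][c:4]1C(=O)OC`. As drawn, from left to right, this step is a 1,3-dipolar cycloaddition of a nitrile imine to an alkyne. In `[CH:6]#[N+:5][NH-:2]`, C6 is a terminal carbon with one hydrogen, triply bonded to N5, which bears the formal positive charge; N2 has one hydrogen and the formal negative charge. In `CC[C:9]#[C:4]C(=O)OC`, the triple bond joins C9 and C4: C9 bears an ethyl group, C4 a methyl ester group, and neither alkyne carbon has a hydrogen. Two bonds form: C6-C9 forms between the terminal carbon and the ethyl-bearing carbon, and N2-C4 forms between the nitrogen with the hydrogen and the ester-bearing carbon. The product `CC[c:9]1[cH:6][n:5][nH:2][c:4]1C(=O)OC` is a pyrazole, a five-membered ring of C9, C6, N5, N2 and C4, with no formal charges drawn. A barrier is counted from the separated molecules; the structures are the gas-phase ones throughout, and a solvent model is laid on them in single-point calculations; one level serves throughout, B3LYP-D3(BJ)/def2-SVP, and the energies are electronic. From the gas phase to a conductor-like polarizable continuum model of acetonitrile this step's barrier goes from 4.0 kcal/mol to 5.6 kcal/mol, a shift of +1.6 kcal/mol with the change of medium. With 341 steps of this class counted, eight of ten shifts lie from +1.3 kcal/mol to +3.1 kcal/mol, around a median of +2.1 kcal/mol; this step, itself counted, lies within that span. As for a further step of this class, its barrier in the gas phase plus 2.1 kcal/mol stands for the one in the conductor-like model of acetonitrile, in most cases within 1.0 kcal/mol, the span's greatest distance from the median; the margin is as wide as the shift scatters in the class and says nothing of a model's accuracy. With this step's own numbers the rule reads 4.0 kcal/mol plus 2.1 kcal/mol, or 6.1 kcal/mol; computed in the conductor-like model of acetonitrile, the barrier is 5.6 kcal/mol; the gap, 0.5 kcal/mol, lies inside the margin; with nothing added the gap would be 1.6 kcal/mol.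

How often such an estimate holds was counted on some computed cases of the class; for further cases it may hold less often.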